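`Fc1ccc([C:3]#[N+:9][O-:8])cc1.C[C:1]#[CH:6]>>C[c:1]1[o:8][n:9][c:3](-c2ccc(F)cc2)[cH:6]1`

`C[Si](C)(C)[C:3]#[N+:9][O-:8].C[C:1]#[CH:6]>>C[Si](C)(C)[c:3]1[n:9][o:8][c:1](C)[cH:6]1`

The two reactions drawn here belong to one class: read from left to right, each is a 1,3-dipolar cycloaddition of a nitrile oxide to an alkyne.

The 4-fluorophenyl member and the trimethylsilyl member share the alkyne, propyne, and the three-atom chain of the nitrile oxide. In propyne, C1 carries the methyl group and C6 carries a hydrogen, with the triple bond C6-C1 between them. In the nitrile oxide, C3 is triply bonded to N9, which has a formal positive charge, and N9 is singly bonded to O8, which has a formal negative charge. In each reaction two bonds form, C3-C6 and O8-C1, and no bond breaks as drawn. The triple bonds C3-N9 and C6-C1 of the reactants end up as bonds of a new ring. The one group that is changed sits on C3, an atom that gains a bond: the 4-fluorophenyl member has a benzene ring joined to C3 through one ring carbon, with fluorine on the opposite ring carbon, and the trimethylsilyl member has a silicon atom joined to C3 and bearing three methyl groups. Each product is an isoxazole, a five-membered ring running C3, N9, O8, C1, C6, with the methyl group on C1, a hydrogen on C6 and the changed group on C3.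

Each structure is the one optimised in the gas phase, with the solvent model added by a single-point calculation; at 1.0 kcal/mol or less a gap counts as too close to call; the two barriers have the same kind of zero: the separated molecules; the numbers compared are electronic energies at B3LYP-D3(BJ)/def2-SVP. In the gas phase, the 4-fluorophenyl member has a barrier of 10.6 kcal/mol and the trimethylsilyl member one of 15.8 kcal/mol; between the two lies a gap of 5.2 kcal/mol, the 4-fluorophenyl member being the lower. In a conductor-like polarizable continuum model of acetonitrile the calculation gives 12.7 kcal/mol for the 4-fluorophenyl member and 17.2 kcal/mol for the trimethylsilyl member; the gap is 4.5 kcal/mol, and the lower barrier is the 4-fluorophenyl member's. The barriers move by +2.1 kcal/mol for the 4-fluorophenyl member and by +1.4 kcal/mol for the trimethylsilyl member between the gas phase and the conductor-like model of acetonitrile; the gap between the two, counted as the trimethylsilyl member's barrier less the 4-fluorophenyl member's, changes from +5.2 kcal/mol to +4.5 kcal/mol, by 0.7 kcal/mol. Taking the counted pairs of the class together, 182 pairs of 139 reactions, a gap moves by 0.3 kcal/mol in the median where a barrier moves by 2.0 kcal/mol (sizes alone), and by 0.9 kcal/mol or less in eight pairs of ten; the order that is called in the gas phase, in 99 pairs, stands in the conductor-like model of acetonitrile in 86, is turned round in none and is too close to call in 13; this pair is among those counted. Where a further pair of the class comes in, the gap in the gas phase carries over to the conductor-like model of acetonitrile as it is, within 0.9 kcal/mol in eight cases of ten; a barrier by itself moves by 2.0 kcal/mol in the median, at least twice as far as a gap (0.3 kcal/mol); how true the continuum model is lies outside these numbers. With 0.7 kcal/mol, the move of this pair's gap lies within the allowance of 0.9 kcal/mol; the order of the two holds, with the 4-fluorophenyl member the lower in the gas phase as in the conductor-like model of acetonitrile.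

How often such an estimate holds was counted on some computed cases of the class; for further cases it may hold less often.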